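The step as drawn: `CCC/[C:6](C)=[S+:1]/[O-:3].COC(=O)C[C:8]#[CH:5]>>CCC[C@:6]1(C)[S:1][O:3][C:8](CC(=O)OC)=[CH:5]1`. C6 carries a methyl group and a propyl group and is double-bonded to S1, which bears a formal plus charge and holds O3, with its formal minus charge. C8 is the internal alkyne carbon and carries a methylene that leads on to the ester group. C5 is the terminal alkyne carbon and bears a hydrogen.

As drawn, from left to right, this step is a 1,3-dipolar cycloaddition of a sulfine (a thiocarbonyl oxide) to an alkyne.

Reading the drawing: C6-C5 forms, O3-C8 forms, C6-S1 drops to a single bond, and C5-C8 drops from a triple to a double bond. The product ring has five members: C6, S1, O3, C8 and C5.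

The forecaster reasoned that the methylene would insulate the ester group from the triple bond. It reasoned that neither partner was strongly activated and that the two alkyl groups would hinder C6. The forecaster expected a barrier above those of pairs with matched push and pull. The forecaster thought that trading two pi bonds for two single bonds should make the step quite exothermic. It reasoned that the weak sulfur-oxygen single bond and the stabilization given up by the sulfine would count against this. The forecaster concluded that the step would be clearly downhill but not extreme.

Convention for these notes: the level is ωB97M-V/def2-TZVP//B3LYP-D3(BJ)/def2-SVP in the gas phase and the energies are given in electronic energy, unless something else is named; a barrier is counted from the separated molecules. The calculation gives a barrier of 22.0 kcal/mol in electronic energy above the separated molecules at ωB97M-V/def2-TZVP//B3LYP-D3(BJ)/def2-SVP in the gas phase. The blind forecast of 22.0 kcal/mol for the barrier in electronic energy above the separated molecules at ωB97M-V/def2-TZVP//B3LYP-D3(BJ)/def2-SVP in the gas phase is exactly the calculated value and counts as a hit.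

Now the starting point of the count. The other starting point is the complex, and the path from there shows a barrier of 28.7 kcal/mol in electronic energy above the complex of the two partners at ωB97M-V/def2-TZVP//B3LYP-D3(BJ)/def2-SVP in the gas phase. Counted from the complex of the two partners the barrier in electronic energy at B3LYP-D3(BJ)/def2-SVP in the gas phase is 11.3 kcal/mol higher than counted from the separated molecules. The depth of the complex is no sharp number here: in a double-zeta basis close partners borrow each other's basis functions, and that lowers both the complex and the transition state by a few kcal/mol against the separated molecules.

Next, the level of theory. Keeping the structures of the saddle point and of the minima on both sides as B3LYP-D3(BJ)/def2-SVP gave them, the barrier in electronic energy above the separated molecules in the gas phase is 11.7 kcal/mol at B3LYP-D3(BJ)/def2-SVP, 21.4 kcal/mol at B3LYP/6-31G(d), 11.4 kcal/mol at PBE0-D3(BJ)/def2-SVP, 17.1 kcal/mol at ωB97X-D/def2-SVP and 22.0 kcal/mol at ωB97M-V/def2-TZVP. Taken one at a time, in electronic energy in the gas phase, the change from B3LYP-D3(BJ)/def2-SVP to B3LYP/6-31G(d)//B3LYP-D3(BJ)/def2-SVP raises the barrier, counted from the separated molecules, by 9.7 kcal/mol. Next, in electronic energy in the gas phase, the change from B3LYP-D3(BJ)/def2-SVP to ωB97X-D/def2-SVP//B3LYP-D3(BJ)/def2-SVP raises the barrier, counted from the separated molecules, by 5.4 kcal/mol. Then in electronic energy in the gas phase, the change from B3LYP-D3(BJ)/def2-SVP to PBE0-D3(BJ)/def2-SVP//B3LYP-D3(BJ)/def2-SVP moves the barrier, counted from the separated molecules, by 0.3 kcal/mol, which counts as about the same.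

Continuum solvent comes last. Going from the gas phase to a conductor-like polarizable continuum model of toluene at B3LYP-D3(BJ)/def2-SVP, in electronic energy, raises the barrier, counted from the separated molecules, by 2.4 kcal/mol, and going from the gas phase to the SMD (solvation model based on density) continuum model of toluene at B3LYP-D3(BJ)/def2-SVP, in electronic energy, raises the barrier, counted from the separated molecules, by 2.5 kcal/mol. For the other solvent, going from the gas phase to a conductor-like polarizable continuum model of acetonitrile at B3LYP-D3(BJ)/def2-SVP, in electronic energy, raises the barrier, counted from the separated molecules, by 4.3 kcal/mol, and going from the gas phase to the SMD (solvation model based on density) continuum model of acetonitrile at B3LYP-D3(BJ)/def2-SVP, in electronic energy, raises the barrier, counted from the separated molecules, by 4.0 kcal/mol.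

Where the step leads. The path ends at a reaction energy of -41.9 kcal/mol in electronic energy between the minima at the two ends of the path at ωB97M-V/def2-TZVP//B3LYP-D3(BJ)/def2-SVP in the gas phase. The same path shows a reaction energy of -48.8 kcal/mol in electronic energy between the minima at the two ends of the path at B3LYP-D3(BJ)/def2-SVP in the gas phase. The two sides show a reaction energy of -51.3 kcal/mol in electronic energy between the separate, relaxed molecules of the two sides at ωB97M-V/def2-TZVP//B3LYP-D3(BJ)/def2-SVP in the gas phase. The blind forecast of -35.0 kcal/mol for the reaction energy in electronic energy between the separate, relaxed molecules of the two sides at ωB97M-V/def2-TZVP//B3LYP-D3(BJ)/def2-SVP in the gas phase lies 16.3 kcal/mol over the calculated value.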